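`O=c1o[cH:1][cH:7][cH:5][cH:4]1.CC/[CH:3]=[CH:9]\C>>CC[C@@H:3]1[C@H:1]2OC(=O)[C@H:4]([CH:5]=[CH:7]2)[C@@H:9]1C`

`O=c1o[cH:1][cH:7][cH:5][cH:4]1.CO/[CH:3]=[CH:9]\C>>CO[C@@H:3]1[C@H:1]2OC(=O)[C@H:4]([CH:5]=[CH:7]2)[C@@H:9]1C`

Each of the two reactions drawn here, read from left to right, is a Diels-Alder reaction of a 2-pyrone with an alkene.

A single group separates the two reactions: the ethyl group on C3 of the ethyl member is replaced in the methoxy member by a methoxy group, joined to C3 through its oxygen. C3 is an atom that gains a bond, so the changed group stands directly on a reacting carbon. Each alkene is drawn cis and carries a methyl group on C9. The other partner is the same in both reactions: the pyrone, an unsaturated cyclic ester whose ring oxygen lies between the carbonyl carbon and C1, with C7, C5 and C4 leading from C1 round to the carbonyl carbon. Two bonds form, C4-C9 and C1-C3, and no bond breaks. C9-C3 drops to a single bond. C4-C5 drops to a single bond, and C7-C1 does likewise, while C5-C7 rises to a double bond. Each product is a bridged bicyclic lactone: a carbocycle runs through C1, C3, C9, C4, C5 and C7, and the intact ester unit spans C1 and C4.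

No structure is optimised anew for either level: the geometries are those of B3LYP-D3(BJ)/def2-SVP; both members' barriers are counted from the separated molecules; the numbers compared are electronic energies in the gas phase; no lower barrier is named where the two lie within 1.0 kcal/mol. The barriers at M06-2X/def2-TZVP are 19.8 kcal/mol for the ethyl member and 20.9 kcal/mol for the methoxy member, a gap of 1.1 kcal/mol with the ethyl member as the lower. At ωB97M-V/def2-TZVP the barrier is 20.3 kcal/mol for the ethyl member and 21.3 kcal/mol for the methoxy member; with 1.0 kcal/mol between the two, the barriers are too close to call. The change from M06-2X/def2-TZVP to ωB97M-V/def2-TZVP moves the ethyl member's barrier by +0.5 kcal/mol and the methoxy member's by +0.4 kcal/mol; the gap between the two, counted as the methoxy member's barrier less the ethyl member's, changes from +1.1 kcal/mol to +1.0 kcal/mol, by 0.1 kcal/mol. Among 183 counted pairs that 132 reactions of the class form, the same change of level moves a barrier by 0.3 kcal/mol in the median and a pair's gap by 0.2 kcal/mol, sizes without sign; eight of ten gaps move by 0.3 kcal/mol or less; counted over the 128 pairs whose gap is called at M06-2X/def2-TZVP: the same order at ωB97M-V/def2-TZVP in 125, the other order in none, too close to call in 3; the count takes in this pair too. If a further pair of this class is in question, carry the gap over from M06-2X/def2-TZVP to ωB97M-V/def2-TZVP unchanged and allow 0.3 kcal/mol, which covers eight cases of ten; a single barrier moves further, though by less than twice as much: 0.3 kcal/mol in the median against 0.2 kcal/mol; these numbers leave aside how near either level comes to the truth. This pair's own move of the gap, 0.1 kcal/mol, lies within the 0.3 kcal/mol that covers eight cases of ten; and the order that is called at M06-2X/def2-TZVP cannot be called at ωB97M-V/def2-TZVP.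

How often such an estimate holds was counted on some computed cases of the class; for further cases it may hold less often.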